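`O=[CH:8][NH:4]C[C:7](O)=[CH2:1]`

A: Start with the groups. N4 carries a formyl group, whose carbon is C8, and a methylene group that links it to C7. C7 bears a hydroxyl group and a double bond to the methylene end C1. The step as drawn is `O=[CH:8][NH:4]C[C:7](O)=[CH2:1]>>O=[CH:8][CH2:1][C:7]1(O)C[NH:4]1`.

B: Which bonds change?

A: C8-C1 forms, N4-C7 forms, N4-C8 breaks, and C7-C1 drops to a single bond. In the product C8 is bonded to C1 as an aldehyde carbon, and N4, C7 and a methylene carbon make up a three-membered ring.

B: And the saddle point?

A: There the reacting atoms C8, N4, C7 and C1 form a ring of four atoms. The saddle point and the minima on both sides were optimised at B3LYP-D3(BJ)/def2-SVP in the gas phase; every other level here is a single point on those geometries.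

B: How high is the barrier, and how far does the number differ from level to level?

A: Unless something else is named, an energy here is an electronic energy at B3LYP-D3(BJ)/def2-SVP in the gas phase, and a barrier is counted from the minimum at the reactant end of the path. The calculation gives a barrier of 70.3 kcal/mol in electronic energy above the minimum at the reactant end of the path at B3LYP-D3(BJ)/def2-SVP in the gas phase. For the whole step it has a reaction energy in electronic energy between the minima at the two ends of the path at B3LYP-D3(BJ)/def2-SVP in the gas phase that comes to 28.6 kcal/mol.

B: Next B3LYP/def2-SVP, on the same structures?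

A: There the step shows a barrier of 70.6 kcal/mol in electronic energy above the minimum at the reactant end of the path at B3LYP/def2-SVP//B3LYP-D3(BJ)/def2-SVP in the gas phase. Across the step comes a reaction energy in electronic energy between the minima at the two ends of the path at B3LYP/def2-SVP//B3LYP-D3(BJ)/def2-SVP in the gas phase that comes to 28.5 kcal/mol. At B3LYP-D3(BJ)/def2-SVP, in electronic energy, the D3(BJ) dispersion term moves the barrier, counted from the minimum at the reactant end of the path, by 0.3 kcal/mol, which counts as about the same.

B: Now M06-2X/def2-TZVP?

A: That single point yields a barrier of 69.9 kcal/mol in electronic energy above the minimum at the reactant end of the path at M06-2X/def2-TZVP//B3LYP-D3(BJ)/def2-SVP in the gas phase. Across the step stands a reaction energy in electronic energy between the minima at the two ends of the path at M06-2X/def2-TZVP//B3LYP-D3(BJ)/def2-SVP in the gas phase that comes to 23.0 kcal/mol. Set against B3LYP-D3(BJ)/def2-SVP, M06-2X/def2-TZVP//B3LYP-D3(BJ)/def2-SVP moves the barrier, counted from the minimum at the reactant end of the path, by 0.4 kcal/mol, which counts as about the same, both in electronic energy in the gas phase.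

B: And ωB97M-V/def2-TZVP?

A: Here the step shows a barrier of 68.5 kcal/mol in electronic energy above the minimum at the reactant end of the path at ωB97M-V/def2-TZVP//B3LYP-D3(BJ)/def2-SVP in the gas phase. Across the step comes a reaction energy in electronic energy between the minima at the two ends of the path at ωB97M-V/def2-TZVP//B3LYP-D3(BJ)/def2-SVP in the gas phase that comes to 23.9 kcal/mol. Set against B3LYP-D3(BJ)/def2-SVP, ωB97M-V/def2-TZVP//B3LYP-D3(BJ)/def2-SVP lowers the barrier, counted from the minimum at the reactant end of the path, by 1.8 kcal/mol, both in electronic energy in the gas phase.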